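Looking at `N/[C:2](=[N:4]\O)[CH2:3][CH:8]=O` beside `N[C:2]([N:4](O)[CH:8]=O)=[CH2:3]`, the forecaster thought at once of a formyl group wandering from carbon to nitrogen. Let us draw that on the board. The formyl carbon C8 sits on the methylene carbon C3. C3 and the oxime nitrogen N4 are both bonded to C2. In the product C8 is bonded to N4. C3-C8 breaks and C8-N4 forms. C3, C2, N4 and C8 then make up a ring of four atoms at the transition state. In the drawn structures C2-N4 drops to a single bond. C3-C2 rises to a double bond.

How did the forecaster get from this drawing to a barrier? The forecaster reasoned that a four-membered cyclic arrangement would be costly, and that a shift of a carbon group across three atoms should be electronically disfavoured. It thought that the carbonyl of the formyl group could take up density from the lone pair on N4 while the bond to C3 loosens, so that some relief would come from there. The forecaster argued that the ring would still force both partial bonds to be long and poorly directed, so it expected a high barrier.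

What of the geometry? The forecaster judged the breaking and the forming bond to be alike in strength, and it assumed that the two ends of the path would lie close in energy. It concluded that the transition state should be roughly symmetric and central. It expected both partial bonds to be stretched well beyond ordinary single bonds, with the one to nitrogen expected as the shorter of the pair.

Now we turn to the calculation, geometry first. At the saddle point the calculation gives 1.52 Å for C8-N4 and 1.94 Å for C3-C8 at the transition state. For reference, it also gives C3-C8 measuring 1.52 Å at the reactant end of the path and C8-N4 measuring 1.36 Å at the product end of the path. A word on conventions before we go on: bond orders are Wiberg bond orders in the IAO basis and charges are IAO charges, at B3LYP-D3(BJ)/def2-SVP. By that count, C8-N4 stands at 65% of its change in bond order at the transition state, and C3-C8 stands at 45% of its change in bond order. As an average, on average the two forming and breaking bonds stand at 55% of their change in bond order. As for the shape of the path, the path runs in one stage.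

Next we need the height of the saddle point, and again a convention: energies are given in electronic energy at M06-2X/def2-TZVP//B3LYP-D3(BJ)/def2-SVP in the gas phase, unless something else is named, and a barrier is counted from the minimum at the reactant end of the path. The calculation gives a barrier of 44.0 kcal/mol in electronic energy above the minimum at the reactant end of the path at M06-2X/def2-TZVP//B3LYP-D3(BJ)/def2-SVP in the gas phase. Between the two ends it gives a reaction energy of 4.2 kcal/mol in electronic energy between the minima at the two ends of the path at M06-2X/def2-TZVP//B3LYP-D3(BJ)/def2-SVP in the gas phase. At this level the step is more uphill than the forecaster assumed when it put the two ends close in energy.

We go through the guesses one by one. On the height: the blind forecast of 40.0 kcal/mol for the barrier in electronic energy above the minimum at the reactant end of the path at M06-2X/def2-TZVP//B3LYP-D3(BJ)/def2-SVP in the gas phase came out 4.0 kcal/mol too low. On the new bond to nitrogen: the blind forecast of 1.95 Å for C8-N4 at the transition state came out 0.43 Å too long. On the bond that opens: the forecast of 2.10 Å for C3-C8 came out 0.16 Å too long. On where the saddle point lies: the blind forecast that the transition state would be central holds: the saddle point is central.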